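Student: Which bonds change in this azide, and what can I read off the structures?

Tutor: Take the groups around the reacting atoms straight from the drawing: `COC(=O)c1ccc(/[CH:9]=[CH:7]/[CH2:3][N:6]=[N+:4]=[N-:8])cc1>>COC(=O)c1ccc([C@@H:9]([CH:7]=[CH2:3])[N:8]=[N+:4]=[N-:6])cc1`. The step drawn here, read from left to right, is a [3,3]-sigmatropic shift of an allylic azide (Winstein rearrangement).

On the left stands a methyl benzoate whose ring carries, para to the ester group, a three-carbon chain ending in an azide group. C9 is the chain carbon attached to the ring, and a double bond drawn trans joins it to C7. C3 is the methylene end of the chain, and it holds the azide group through N6. Along the azide group the atoms run N6, N4, N8, with the formal positive charge on N4 and the formal negative charge on N8.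

On the right stands an isomer of that molecule: the azide group sits on C9, and C7 and C3 make up a vinyl group with C3 as its methylene end. One bond is new, N8-C9, and one is gone, N6-C3. C7-C9 drops to a single bond, and C3-C7 rises to a double bond. The nitrogen now bonded to carbon is N8, the end that held the formal negative charge on the left; N6 is the free end of the azide group on the right and holds that formal charge. On the left the double bond is attached to the ring; on the right C9 stands between the ring and the double bond. C9 is a stereocentre on the right, drawn as a single configuration.

A single level serves throughout, B3LYP-D3(BJ)/def2-SVP in the gas phase, for geometries and harmonic frequencies too; throughout this class one molecule becomes another; a reaction energy here is the product side's energy less the reactant side's, taken between the reactant and the product, each at its lowest located minimum. This step's reaction energy is 4.5 kcal/mol in electronic energy and 4.0 kcal/mol with zero-point energy: a correction of -0.5 kcal/mol. Zero-point energy is what vibrations hold even at absolute zero; as many molecules leave as entered, and what changes is how stiff the vibrations are. Across all classes, over 14,077 computed steps in which one molecule becomes another (none larger than 26 non-hydrogen atoms), the median correction is 0.0 kcal/mol, four in five from -0.9 kcal/mol to +1.8 kcal/mol; for any such step of a class not counted here the electronic reaction energy stands as the estimate; margin 1.8 kcal/mol. Narrowed to this class (108 counted steps) the median correction is -0.5 kcal/mol and four in five fall between -0.9 kcal/mol and -0.3 kcal/mol; this step lies inside that range. On a further step of the class the estimate of the reaction energy with zero-point energy is its electronic reaction energy less 0.5 kcal/mol, give or take 0.4 kcal/mol, that range's farthest reach from its median; a margin here is on the correction alone, not on the reaction energy's own accuracy. Worked on this step, the rule by the count of molecules keeps 4.5 kcal/mol; computed: 4.0 kcal/mol; 0.5 kcal/mol apart, inside the count's margin of 1.8 kcal/mol. The class's rule on this step: 4.5 kcal/mol less 0.5 kcal/mol gives 4.0 kcal/mol, which is the computed value to the tenth; of the two the class's rule lands nearer.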